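Notes to self on the allyl shift in `C=CCOc1cccc(C(=O)OC)c1`. The forecaster could see the drawn structures, the list of bonds that change, and the fact that the six-membered ring at the transition state is a boat. It could see no energy, no length and no bond order. Here is the labelled reaction: `COC(=O)c1c[c:3]([O:9][CH2:4][CH:6]=[CH2:7])[cH:11][cH:5][cH:10]1>>COC(=O)C1=C[C:3](=[O:9])[C@@H:11]([CH2:7][CH:6]=[CH2:4])[CH:5]=[CH:10]1`.

Reading the drawing: the allyl group hangs on O9 through C4, and its other end is C7. O9-C4 breaks. C11-C7 forms, which puts the allyl group on the ring carbon next to C3. In the product, `[CH2:4]=[CH:6][CH2:7][C@H:11]1[CH:5]=[CH:10]C(C(=O)OC)=C[C:3]1=[O:9]`, O9 is a carbonyl oxygen, the allyl double bond has moved from C6-C7 to C4-C6, and C11 carries four single bonds. The six atoms of the ring at the transition state are C11, C3, O9, C4, C6 and C7. The methyl ester group stays as drawn on both sides.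

Now the forecaster's reasoning. It reasoned that the barrier would have to pay for the reorganisation of the six-atom ring and also for undoing the benzene ring's delocalisation. The forecaster thought that the boat shape would cost extra compared with a chair. The ester group was expected to push the barrier up only slightly, since the forecaster judged that it makes C11 a somewhat poorer partner for the new bond. On the geometry, the forecaster argued that the oxygen lone pair and the developing carbonyl should stabilise the loosened allyl fragment, so the breaking bond should be further on than the forming one. The forming bond was therefore expected to be the longer of the two partial bonds. With both bonds partly changed, the forecaster concluded that the transition state would be central.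

On to the calculation, geometry to begin with. The optimised saddle point has a C11-C7 distance of 2.25 Å at the transition state. For this bond, the forecast of 2.35 Å for C11-C7 was 0.10 Å too long, which counts as a hit. The ether bond starts from an O9-C4 distance of 1.42 Å at the reactant end of the path, and the saddle point shows an O9-C4 distance of 2.22 Å at the transition state. The forecast of 2.05 Å for O9-C4 was 0.17 Å too short.

For how far each bond has come, a convention is needed: by bond order is meant the Wiberg bond order in the IAO basis, by charge the IAO charge, at B3LYP-D3(BJ)/def2-SVP. In these terms C11-C7 has made 37% of its change in bond order at the transition state, while O9-C4 has made 75% of its change in bond order. Averaged, the two forming and breaking bonds have made 56% of their change in bond order on average. Where that puts the saddle point on the path: the blind forecast that the transition state would be central holds: this is a central transition state.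

Energies come next, and the convention is that what follows is electronic energy at ωB97M-V/def2-TZVP on geometries from B3LYP-D3(BJ)/def2-SVP in the gas phase wherever nothing else is named, with each barrier counted from the minimum at the reactant end of the path. The step ends with a reaction energy in electronic energy between the minima at the two ends of the path at ωB97M-V/def2-TZVP//B3LYP-D3(BJ)/def2-SVP in the gas phase that comes to 12.0 kcal/mol. The climb to the boat comes out as a 45.1 kcal/mol barrier in electronic energy above the minimum at the reactant end of the path at ωB97M-V/def2-TZVP//B3LYP-D3(BJ)/def2-SVP in the gas phase. As to that number, the blind forecast of 37.0 kcal/mol for the barrier in electronic energy above the minimum at the reactant end of the path at ωB97M-V/def2-TZVP//B3LYP-D3(BJ)/def2-SVP in the gas phase was 8.1 kcal/mol too low.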